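A: Begin with what the forecaster could see. It had the two structures, the changing bonds, the boat shape that was asked about, the level and the medium. It had no energy, no length and no bond order from the calculation.

B: And the structures themselves?

A: The reactant is `C/[CH:4]=[CH:7]/[CH2:9][CH2:6]/[CH:8]=[CH:2]/c1ccco1` and the product is `C[C@@H:4]([CH:7]=[CH2:9])[C@H:2](c1ccco1)[CH:8]=[CH2:6]`. C9-C6 breaks. C4-C2 forms. C4 carries a methyl group and C2 carries the furan ring. In the reactant both double bonds are internal and one of them stands next to the furan ring. In the product both double bonds are terminal vinyl groups and the furan ring hangs on a saturated carbon.

B: What did the forecaster make of that?

A: The forecaster reasoned that the product gives up the conjugation with the furan ring and has the less substituted alkenes. It expected the step to cost energy for that reason. From there the forecaster concluded that the saddle point should lie past the midpoint of the path, so it expected a late transition state.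

B: And the two distances?

A: The forecaster thought that the furan ring on C2 would spread partial radical or cationic character at the forming end. That should pull the forming bond in, and the breaking bond was expected to be stretched somewhat further.

B: The barrier?

A: The forecaster argued that the eclipsed allyl fragments of the boat would make it dearer than a chair. It also thought that the methyl group on C4 would add a small cost.

B: Then to the optimised saddle point. Is it a true one, and what moves in it?

A: Its six reacting atoms make the boat ring, and it carries a single imaginary frequency of 371i cm-1. Within that mode, C4-C2 makes up 47% of the stretching of the two forming and breaking bonds in the imaginary mode, and C9-C6 makes up 53% of the stretching of the two forming and breaking bonds in the imaginary mode.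

B: How long is the new bond there?

A: The geometry has C4-C2 measuring 2.35 Å at the transition state. The forecast of 2.05 Å for C4-C2 was 0.30 Å too short.

B: For scale, where does that bond end up?

A: The path closes with C4-C2 measuring 1.57 Å at the product end of the path.

B: Now the bond that goes.

A: It starts with C9-C6 measuring 1.55 Å at the reactant end of the path, and the saddle point has C9-C6 measuring 2.43 Å at the transition state. On this distance, the forecast of 2.15 Å for C9-C6 was 0.28 Å too short.

B: Lengths are one yardstick. What do the bond orders say?

A: A convention comes in here: bond orders are Wiberg bond orders in the IAO basis and charges are IAO charges, at B3LYP-D3(BJ)/def2-SVP. The two ends of the ring show a bond order of 0.33 for C4-C2 at the transition state and a bond order of 0.27 for C9-C6.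

B: And as shares of the whole change?

A: Here C4-C2 has made 35% of its change in bond order, whereas C9-C6 has made 73% of its change in bond order. Across the pair, the two forming and breaking bonds have made 54% of their change in bond order on average.

B: Where on the path does that put the saddle point?

A: The blind forecast that the transition state would be late does not hold: the transition state is central.

B: What remains is the height. Which convention do the energies use?

A: For the energies, unless something else is named, an energy here is an electronic energy with zero-point energy at ωB97M-V/def2-TZVP on geometries from B3LYP-D3(BJ)/def2-SVP in the gas phase, and a barrier is counted from the reactant at its lowest located minimum. The two sides of the step are separated by a reaction energy in electronic energy with zero-point energy between the separate, relaxed molecules of the two sides at ωB97M-V/def2-TZVP//B3LYP-D3(BJ)/def2-SVP in the gas phase that comes to 6.0 kcal/mol.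

B: And the climb through the boat?

A: The calculation finds a 46.6 kcal/mol barrier in electronic energy with zero-point energy above the reactant at its lowest located minimum at ωB97M-V/def2-TZVP//B3LYP-D3(BJ)/def2-SVP in the gas phase. Against that value, the blind forecast of 38.0 kcal/mol for the barrier in electronic energy with zero-point energy above the reactant at its lowest located minimum at ωB97M-V/def2-TZVP//B3LYP-D3(BJ)/def2-SVP in the gas phase was 8.6 kcal/mol too low.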